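`C/[C:5](O)=[C:4](/C)N[CH:1]=[O:2]`

Look at the ring in which everything happens: at the saddle point the reacting atoms C1, O2, C5 and C4 form a ring of four. You can find them in the reactant, `C/[C:5](O)=[C:4](/C)N[CH:1]=[O:2]`. C5 carries a methyl group and a hydroxyl group and is drawn with a double bond to C4. C4 carries its own methyl group and the nitrogen, and that nitrogen leads on to the formyl carbon C1 with its oxygen O2.

What has to happen to reach `C[C:5]1(O)[O:2][CH:1]2N[C:4]21C`? Two bonds form. C4-C1 closes, and C5-O2 closes as well. Meanwhile C5-C4 drops to a single bond, and C1-O2 drops to a single bond too. Read the product as drawn and you see two fused rings: a ring of three atoms made of C1, the nitrogen and C4, and a ring of four atoms made of C5, O2, C1 and C4. No atom leaves the molecule and none joins it; the whole step is a change of connections within one chain.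

Now the questions you need to put to such a step. How high is the barrier? How does the product lie against the reactant? And, the real topic today, how much does each answer move when the level changes while the structures stay as they are?

A word on conventions comes ahead of any energy: what follows is electronic energy at B3LYP-D3(BJ)/def2-SVP in the gas phase wherever nothing else is named, with each barrier counted from the minimum at the reactant end of the path. All other levels come in as single points on those structures.

Take the geometry's own level to begin with. For the climb to the saddle point the calculation finds a barrier of 76.1 kcal/mol in electronic energy above the minimum at the reactant end of the path at B3LYP-D3(BJ)/def2-SVP in the gas phase. And the other side of the hill? There you get a reaction energy in electronic energy between the minima at the two ends of the path at B3LYP-D3(BJ)/def2-SVP in the gas phase that comes to 46.9 kcal/mol.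

What happens if you take away the dispersion term and keep everything else? Then in electronic energy in the gas phase, the change from B3LYP-D3(BJ)/def2-SVP to B3LYP/def2-SVP//B3LYP-D3(BJ)/def2-SVP moves the barrier, counted from the minimum at the reactant end of the path, by 0.1 kcal/mol, which counts as about the same. The two ends of the path are then separated by a reaction energy in electronic energy between the minima at the two ends of the path at B3LYP/def2-SVP//B3LYP-D3(BJ)/def2-SVP in the gas phase that comes to 46.4 kcal/mol.

Next on the list is the level with another functional and the triple-zeta basis set. Here in electronic energy in the gas phase, the change from B3LYP-D3(BJ)/def2-SVP to M06-2X/def2-TZVP//B3LYP-D3(BJ)/def2-SVP lowers the barrier, counted from the minimum at the reactant end of the path, by 2.4 kcal/mol. For the product end the same single points yield a reaction energy in electronic energy between the minima at the two ends of the path at M06-2X/def2-TZVP//B3LYP-D3(BJ)/def2-SVP in the gas phase that comes to 38.6 kcal/mol.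

One level remains. With it, in electronic energy in the gas phase, the change from B3LYP-D3(BJ)/def2-SVP to ωB97M-V/def2-TZVP//B3LYP-D3(BJ)/def2-SVP lowers the barrier, counted from the minimum at the reactant end of the path, by 4.4 kcal/mol. Its energies of the two minima leave a reaction energy in electronic energy between the minima at the two ends of the path at ωB97M-V/def2-TZVP//B3LYP-D3(BJ)/def2-SVP in the gas phase that comes to 38.3 kcal/mol.

Do you want the four barriers side by side for your notes? Write them down like this: keeping the structures of the saddle point and of the minima on both sides as B3LYP-D3(BJ)/def2-SVP gave them, the barrier in electronic energy above the minimum at the reactant end of the path in the gas phase is 76.1 kcal/mol at B3LYP-D3(BJ)/def2-SVP, 76.3 kcal/mol at B3LYP/def2-SVP, 73.7 kcal/mol at M06-2X/def2-TZVP and 71.8 kcal/mol at ωB97M-V/def2-TZVP.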